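In `O=C1CC[N+:3](=[CH2:8])[N-:4]1` the five-membered ring holds two adjacent nitrogens. N3 bears the formal positive charge and is double-bonded to the exocyclic methylene carbon C8. N4 bears the formal negative charge and is bonded directly to the carbonyl carbon of the ring, while a chain of two methylene groups links that carbonyl carbon to N3. In `C[C:7](C)=[CH2:9]` the double bond joins C9, a bare methylene end, to C7, which carries two methyl groups. The ring compound offers two different ends, C8 and N4, and the alkene offers two different ends as well, so two orientations can be drawn.

On the substituted carbon at nitrogen path, `O=C1CC[N+:3](=[CH2:8])[N-:4]1.C[C:7](C)=[CH2:9]>>C[C:7]1(C)[N:4]2C(=O)CC[N:3]2[CH2:8][CH2:9]1`, the new bonds are C8-C9 and N4-C7. The product `C[C:7]1(C)[CH2:9][CH2:8][N:3]2CCC(=O)[N:4]21` has C7, with its two methyl groups, bonded directly to N4. On the substituted carbon at carbon path, `O=C1CC[N+:3](=[CH2:8])[N-:4]1.C[C:7](C)=[CH2:9]>>C[C:7]1(C)[CH2:8][N:3]2CCC(=O)[N:4]2[CH2:9]1`, the new bonds are C8-C7 and N4-C9. The product `C[C:7]1(C)[CH2:8][N:3]2CCC(=O)[N:4]2[CH2:9]1` has C7 bonded to C8 and to C9, each of these two methylene groups standing on a ring nitrogen. Each product holds two five-membered rings that share the nitrogen-nitrogen bond. On both paths C8-N3 drops to a single bond, and C7-C9 drops to a single bond.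

The forecaster reasoned that the two methyl groups and the carbonyl group would make the filled orbital of the alkene meet the empty orbital of the ring compound. It thought that the largest lobes would sit on C8 and C9, and that these two atoms would pair. The forecaster argued that C8-C9 would form first and that positive character would then build on C7. The two methyl groups should stabilise that charge, and N4 should then close onto it easily. In the rival orientation the charge would sit on the primary carbon C9, and that carbon should be much less stabilised. The forecaster expected that the substituted carbon at nitrogen path would have the lower barrier; the forecaster judged that the gap would be clear.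

Unless something else is named, an energy here is an electronic energy at ωB97M-V/def2-TZVP on geometries from B3LYP-D3(BJ)/def2-SVP in the gas phase and a barrier is counted from the separated molecules. Concerning the barriers themselves, the blind forecast that the substituted carbon at nitrogen path would have the lower barrier holds: the barrier in electronic energy above the separated molecules at ωB97M-V/def2-TZVP//B3LYP-D3(BJ)/def2-SVP in the gas phase on the substituted carbon at carbon path, 14.6 kcal/mol, is higher than that on the substituted carbon at nitrogen path, 8.8 kcal/mol. The blind forecast of 4.0 kcal/mol for the gap by which the substituted carbon at nitrogen path would lie below the other, both barriers taken in electronic energy above the separated molecules at ωB97M-V/def2-TZVP//B3LYP-D3(BJ)/def2-SVP in the gas phase, came out 1.8 kcal/mol too small, which counts as a hit.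

Each saddle point can now be described through its two new bonds. By bond order is meant the Wiberg bond order in the IAO basis, at B3LYP-D3(BJ)/def2-SVP. The optimised structure on one path shows 2.12 Å for C8-C9 and 2.42 Å for N4-C7 at the transition state of the substituted carbon at nitrogen path. In bond order, C8-C9 has covered 42% of the way to its product bond order, and N4-C7 has covered 23% of the way to its product bond order. The rival saddle point has 2.16 Å for C8-C7 and 2.23 Å for N4-C9 at the transition state of the substituted carbon at carbon path. Its bond orders tell the same kind of story in numbers: C8-C7 has covered 41% of the way to its product bond order, and N4-C9 has covered 33% of the way to its product bond order.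

Set side by side, the barrier in electronic energy above the separated molecules at ωB97M-V/def2-TZVP//B3LYP-D3(BJ)/def2-SVP in the gas phase of the substituted carbon at carbon path lies 5.8 kcal/mol above that of the substituted carbon at nitrogen path. The substituted carbon at nitrogen path is favoured over the substituted carbon at carbon path, of the paths computed.

What distinguishes the two saddle points? At the transition state of the substituted carbon at nitrogen path, C8-C9 is further along than N4-C7. As for the position along the reaction coordinate, the transition state is early in both paths. For the two products, the reaction energy in electronic energy between the separate, relaxed molecules of the two sides at ωB97M-V/def2-TZVP//B3LYP-D3(BJ)/def2-SVP in the gas phase on the substituted carbon at nitrogen path, -46.5 kcal/mol, is lower than that on the substituted carbon at carbon path, -43.6 kcal/mol. With the functional used for the geometries, the barrier in electronic energy above the separated molecules at B3LYP-D3(BJ)/def2-SVP in the gas phase on the substituted carbon at nitrogen path, 3.1 kcal/mol, is lower than that on the substituted carbon at carbon path, 9.9 kcal/mol.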